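Question: for the rearrangement of `[CH2:2]=[C:7](OC)[O:4][CH2:9][C:8](=[CH2:6])C(F)(F)F` to `C=C(CCC(=O)OC)C(F)(F)F`, how high is the barrier, how long are the forming and breaking bonds at the saddle point, and where on the path does the saddle point lie?

The forecaster thought at once of a shift within a ring of six atoms, made up of C2, C7, O4, C9, C8 and C6. The drawn structures say what has to happen. C2-C6 forms. O4-C9 breaks. C7-O4 rises to a double bond, and so does C9-C8. C2-C7 drops to a single bond, and so does C8-C6. C7 carries a methoxy group and C8 carries a trifluoromethyl group; both groups stay where they are in the product.

The forecaster reasoned that the methoxy group on C7 would support positive character at that carbon as the allylic carbon-oxygen bond gives way. It reasoned that this should stretch the breaking bond beyond an ordinary single bond while the forming bond would still be long. The forecaster thought that the trifluoromethyl group on C8 would draw electron density out of the allyl part, and that this should make C9 readier to part from its oxygen, an inference that is probably mistaken, since such withdrawal usually makes it harder for an oxygen to leave with the bonding electrons. For the position of the saddle point, the forecaster argued that a strong carbonyl group and a carbon-carbon single bond would replace an enol ether and a weaker carbon-oxygen single bond, so the step should release much free energy. The forecaster concluded that the saddle point would therefore come early and look like the reactant. For the barrier, the forecaster assumed the unsubstituted allyl vinyl ether as the starting value, and it reasoned that an alkoxy group on the vinyl carbon should take several units off that value.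

Now the calculation, beginning with geometry. The reacting atoms form a ring of six atoms in a chair shape, and the path runs in one stage. The optimised saddle point has a single imaginary frequency of 514i cm-1. For the new carbon-carbon bond it shows a C2-C6 distance of 2.29 Å at the transition state, to be set beside a C2-C6 distance of 1.54 Å at the product end of the path. The blind forecast of 2.30 Å for C2-C6 at the transition state came out 0.01 Å too long, which counts as a hit. The carbon-oxygen bond starts with an O4-C9 distance of 1.43 Å at the reactant end of the path and reaches an O4-C9 distance of 1.74 Å at the transition state. On this length, the forecast of 2.05 Å for O4-C9 came out 0.31 Å too long.

The next question is how far the bonding has changed at that geometry. A word on definitions: the bond orders are of Wiberg's kind, in the IAO basis and the charges are IAO charges, at B3LYP-D3(BJ)/def2-SVP. The analysis of the saddle point shows a C2-C6 bond order of 0.33 at the transition state and an O4-C9 bond order of 0.57. Around the rest of the ring the computed values are a C7-O4 bond order of 1.28, a C9-C8 bond order of 1.26 and a C2-C7 bond order of 1.46, and the ring is completed by a C8-C6 bond order of 1.52. Expressed as progress, C2-C6 has covered 33% of the way to its product bond order, and O4-C9 has covered 38% of the way to its product bond order. Over both, the two forming and breaking bonds have made 36% of their change in bond order on average. The six changes go with a synchronicity of 0.93 at the transition state. As to the place of the saddle point on the path, the blind forecast that the transition state would be early holds: the saddle point is early.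

What remains is the energy, and the convention comes before it: unless something else is named, an energy here is a free energy (harmonic, 1 atm) at ωB97M-V/def2-TZVP on geometries from B3LYP-D3(BJ)/def2-SVP in the gas phase, and a barrier is counted from the reactant at its lowest located minimum. Across the whole step the calculation finds a reaction energy of -36.9 kcal/mol in free energy (harmonic, 1 atm) between the separate, relaxed molecules of the two sides at ωB97M-V/def2-TZVP//B3LYP-D3(BJ)/def2-SVP in the gas phase. The climb to the chair saddle point is a barrier in free energy (harmonic, 1 atm) above the reactant at its lowest located minimum at ωB97M-V/def2-TZVP//B3LYP-D3(BJ)/def2-SVP in the gas phase that comes to 22.5 kcal/mol. The blind forecast of 25.0 kcal/mol for the barrier in free energy (harmonic, 1 atm) above the reactant at its lowest located minimum at ωB97M-V/def2-TZVP//B3LYP-D3(BJ)/def2-SVP in the gas phase came out 2.5 kcal/mol too high.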